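B: How high is the barrier to putting two new bonds on the terminal alkene of this substrate?

A: Here is the step as drawn: `O1C(=N[C@H](C(=O)NO)C1)c1ccc(c(C(F)(F)F)c1)OC[CH:3]=[CH2:8].[C:2](#[N+:5][O-:7])C1CCCCC1>>C1CCC(CC1)[C:2]1=[N:5][O:7][C@@H:3]([CH2:8]1)COc1c(cc(cc1)C1OC[C@@H](C(NO)=O)N=1)C(F)(F)F`

B: What kind of step is it?

A: The reaction is a cycloaddition of a nitrile oxide to a terminal alkene.

B: Which atoms have to join?

A: The new bond C8-C2 forms at the methylene end of the alkene, and the new bond C3-O7 forms at its inner carbon. The product carries a new five-membered ring. In that ring C8-C3 drops to a single bond. C2-N5 is drawn as a triple bond in the reactant and as a double bond in the product.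

B: Which groups sit on those atoms?

A: C2 carries the cyclohexyl ring. C3 carries a methylene group joined through oxygen to the benzene ring, and C8 bears two hydrogens.

B: The two alkene carbons differ, then. How long are the two new bonds at the saddle point?

A: The transition state has 2.15 Å for C8-C2 and 2.24 Å for C3-O7 in the transition state. Those distances stand beside C8-C2 measuring 1.51 Å at the path's end and C3-O7 measuring 1.44 Å at the path's product end.

B: Then back to my opening question: how high is it?

A: The origin of both energies and geometries is OrbMol v2, a neural network potential. The potential was fitted to ωB97M-V/def2-TZVPD. A small network trained on similar steps at the potential's target DFT level corrected both geometries and energies. Throughout, values are gas-phase electronic energy, measured from the separate molecules. For this step the computation yields a 10.5 kcal/mol barrier. A single starting conformer lies behind the barrier.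

B: And the energy between the two sides?

A: Computed for the step as drawn, there is an energy change of -49.1 kcal/mol between the isolated, relaxed molecules of both sides.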